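In `O=[c:6]1[o:3][c:5](-c2cccc(-c3cccc(Cl)c3)c2)[n:2][s:4]1>>O=[C:6]=[O:3].Clc1cccc(-c2cccc([C:5]#[N+:2][S-:4])c2)c1`, two bonds have to break, C5-O3 and S4-C6, and two others, C5-N2 and C6-O3, remain and change their order. As drawn, from left to right, this step is a loss of carbon dioxide from a 1,3,4-oxathiazol-2-one to a nitrile sulfide. The reactant `O=[c:6]1[o:3][c:5](-c2cccc(-c3cccc(Cl)c3)c2)[n:2][s:4]1` is a single molecule built on a five-membered ring whose atoms run C6, O3, C5, N2, S4 and back to C6. C6 lies between O3 and S4 and carries an exocyclic oxygen as a carbonyl group. C5 lies between O3 and N2 and carries the sole substituent of the ring, a benzene ring. That benzene ring bears a second benzene ring meta to C5, and the second ring bears a chlorine atom meta to the bond between the two rings. N2 and S4 are joined directly, and the nitrogen-sulfur bond stays in place through the step. The two benzene rings and the chlorine atom are drawn alike on both sides of the reaction. Breaking C5-O3 and S4-C6 opens the five-membered ring at two places and divides it into two fragments. One fragment is `O=[C:6]=[O:3]`, carbon dioxide, in which C6 bears two double bonds to oxygen, one of them to O3. The other is `[S-:4][N+:2]#[C:5]c1cccc(-c2cccc(Cl)c2)c1`, an open chain in which C5-N2 is drawn as a triple bond, C5 keeps the biaryl substituent, N2 carries a formal positive charge and the terminal S4 a formal negative charge. Counted from the reactant at its lowest located minimum: electronic energies, gas phase, geometries from B3LYP-D3(BJ)/def2-SVP throughout. This step's barrier is 34.0 kcal/mol at B3LYP/def2-SVP and 33.8 kcal/mol at B3LYP-D3(BJ)/def2-SVP: it moves by -0.2 kcal/mol. Its class, 97 steps computed alike, has a median of -0.2 kcal/mol for that change, with eight of ten from -0.4 kcal/mol to -0.1 kcal/mol: this step lies inside that span. The class's median move, -0.2 kcal/mol, is small: what counts on a next step of this class computed alike is the allowance: the barrier at B3LYP/def2-SVP with the median added came within 0.2 kcal/mol of the barrier at B3LYP-D3(BJ)/def2-SVP in eight of ten or more of these steps. Tried on this step: 33.8 kcal/mol expected, 33.8 kcal/mol found at B3LYP-D3(BJ)/def2-SVP: off by 0.0 kcal/mol, inside the allowance. This step's barrier is better taken from ωB97M-V/def2-TZVP, which on the same geometries gives 41.4 kcal/mol.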